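Take the drawn structures before anything else, here for the 4-fluorophenyl member: `Fc1ccc([N:9]=[N+:4]=[N-:1])cc1.CCO[C:2](C)=[CH2:7]>>CCO[C@:2]1(C)[N:1]=[N:4][N:9](c2ccc(F)cc2)[CH2:7]1`. What sits where? The aryl ring stands on N9 of the azide. On the other partner, `[CH2:7]=[C:2](C)OCC`, C2 carries an ethoxy group and a methyl group, while C7 is a bare methylene end. Two bonds form, N9-C7 and N1-C2, and a ring of five atoms closes.

Now the one change. You swap the fluorine for chlorine and get `[N-:1]=[N+:4]=[N:9]c1ccc(Cl)cc1`. The halogen stands para to N9 across the ring, on no atom that gains a bond and next to none.

What would you expect from the structures alone? The forecaster reasoned that the enol ether would feed electrons into the azide, and it argued that a better acceptor should have the lower barrier. It judged that chlorine would pull more from the ring than fluorine. The 4-chlorophenyl azide should then have the slightly lower barrier. The forecaster thought that the effect would be remote and slight. The two barriers were expected to come out about the same.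

The level is ωB97M-V/def2-TZVP//B3LYP-D3(BJ)/def2-SVP in the gas phase, the energies are given in electronic energy and a barrier is counted from the separated molecules, unless something else is named. The blind forecast that the two barriers would come out about the same does not hold: the barrier in electronic energy above the separated molecules at ωB97M-V/def2-TZVP//B3LYP-D3(BJ)/def2-SVP in the gas phase for the 4-chlorophenyl member, 26.5 kcal/mol, is higher than that for the 4-fluorophenyl member, 24.8 kcal/mol. Set one member beside the other, and the barrier in electronic energy above the separated molecules at ωB97M-V/def2-TZVP//B3LYP-D3(BJ)/def2-SVP in the gas phase of the 4-chlorophenyl member lies 1.7 kcal/mol above that of the 4-fluorophenyl member. As for the size of the gap, the blind forecast of 0.4 kcal/mol for the gap between the two barriers in electronic energy above the separated molecules at ωB97M-V/def2-TZVP//B3LYP-D3(BJ)/def2-SVP in the gas phase came out 1.3 kcal/mol too small.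

Now look at each transition state, where the reacting atoms form a ring of five atoms. Bond orders are Wiberg bond orders in the IAO basis and charges are IAO charges, at B3LYP-D3(BJ)/def2-SVP. Start with N9-C7, the bond at the atom that carries the aryl ring. The calculation has 2.12 Å for N9-C7 and 2.14 Å for N1-C2 at the transition state of the 4-fluorophenyl member, next to 2.14 Å for N9-C7 and 2.18 Å for N1-C2 at the transition state of the 4-chlorophenyl member. Within each member, N9-C7 at the transition state of the 4-fluorophenyl member, 2.12 Å, and N1-C2, 2.14 Å, are about the same, while N1-C2 at the transition state of the 4-chlorophenyl member, 2.18 Å, is longer than N9-C7, 2.14 Å. Across the pair, the two members are about the same in the N9-C7 distance, the charge on N9, the charge on N1 and the charge on C2, all at the transition state.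

What about N1-C2, the bond at the other end of the azide? N1-C2 at the transition state of the 4-fluorophenyl member, 2.14 Å, is shorter than that bond at the transition state of the 4-chlorophenyl member, 2.18 Å. And C7, the methylene end of the partner? The charge on C7 at the transition state of the 4-chlorophenyl member, -0.28 e, is more positive than that at the transition state of the 4-fluorophenyl member, -0.31 e.

How far along the path do these saddle points stand? The transition state is early in both members. Where does the step end? The reaction energy in electronic energy between the separate, relaxed molecules of the two sides at ωB97M-V/def2-TZVP//B3LYP-D3(BJ)/def2-SVP in the gas phase for the 4-fluorophenyl member, -28.5 kcal/mol, and that for the 4-chlorophenyl member, -28.3 kcal/mol, are about the same.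

One more pair of barriers remains for you to set beside the first. The barrier in electronic energy above the separated molecules at B3LYP-D3(BJ)/def2-SVP in the gas phase for the 4-fluorophenyl member, 18.6 kcal/mol, and that for the 4-chlorophenyl member, 19.5 kcal/mol, are about the same.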